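`C[C:6]1=[C:1](C)[C@H:3](c2cccnc2)[C:8]1=O`

Which groups sit on or next to the reacting atoms? C6 and C1 each carry a methyl group and are joined by the double bond of a four-membered ring. C3 carries one hydrogen and a pyridyl group, and it is a stereocentre. C8 is the carbonyl carbon, and it links C3 to C6 within the ring. The reaction as drawn is `C[C:6]1=[C:1](C)[C@H:3](c2cccnc2)[C:8]1=O>>C[C:6](/[C:1](C)=[CH:3]\c1cccnc1)=[C:8]=O`.

The step drawn here, read from left to right, is an electrocyclic ring opening of a cyclobutenone to a vinylketene.

Which bonds change between these atoms? C8-C3 breaks, and the ring opens at that point. C8-C6 rises to a double bond. C1-C3 rises to a double bond. C6-C1 drops to a single bond.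

What is new in the product, `C[C:6](=[C:8]=O)/[C:1](C)=[CH:3]\c1cccnc1`? It is an open chain. C8 is bonded to two atoms, oxygen and C6, each by a double bond. C3 is now an alkene carbon, bearing its hydrogen and the pyridyl group.

Gas phase, electronic energies, barriers from the minimum at the reactant end of the path; the geometries come from B3LYP-D3(BJ)/def2-SVP.

At B3LYP-D3(BJ)/def2-SVP this step's barrier is 26.6 kcal/mol, at B3LYP-D3(BJ)/def2-TZVP 25.4 kcal/mol: a move by -1.2 kcal/mol. That move has a median of -1.4 kcal/mol in its class (96 steps computed alike) and runs from -1.9 kcal/mol to -1.1 kcal/mol in eight of ten: this step lies inside that span. For a next step of this class computed alike, add the class's median to its barrier at B3LYP-D3(BJ)/def2-SVP and allow 0.5 kcal/mol either way for the barrier at B3LYP-D3(BJ)/def2-TZVP: eight of ten or more of the counted steps lay inside. If nothing is added, this step's barrier at B3LYP-D3(BJ)/def2-SVP is 1.2 kcal/mol off the one at B3LYP-D3(BJ)/def2-TZVP; the sum with the median, 25.2 kcal/mol, is 0.2 kcal/mol off, within the allowance. This step does not belong to the 96 steps counted.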